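Note to self, start from the groups in `C[N:1]([NH2:2])[CH2:5][CH:7]=O>>C[N:1]=[CH2:5].O=[CH:7][NH2:2]`: N1 carries a methyl group, an amino group (N2) and the methylene carbon C5, and C5 is joined to the aldehyde carbon C7.

What changes in this step is this: a carbon-nitrogen bond forms, a carbon-carbon bond breaks, a nitrogen-nitrogen bond breaks and a carbon-nitrogen single bond becomes a double bond; the class of this step holds steps that start from one molecule, taken from a public data set and computed anew, that share one pattern of such changes with it. Membership goes by the changing bonds and by which of them share an atom, not by what else the molecule bears; the largest member has 9 non-hydrogen atoms.

The reactant `C[N:1]([NH2:2])[CH2:5][CH:7]=O` is a hydrazine with both substituents on one nitrogen: N1 is the substituted end, and N2 is the free end with its two hydrogens. The side chain on N1 ends in an aldehyde, where C7 bears one hydrogen and a double bond to oxygen. C5 bears two hydrogens. Nothing in the drawing carries a formal charge, and no ring is drawn on either side. Four atoms react, N1, N2, C5 and C7, and at the saddle point they form a ring of four atoms. In the step N2-C7 forms, C5-C7 breaks, N1-N2 breaks, and C5-N1 rises to a double bond. One molecule becomes two. The imine `[CH2:5]=[N:1]C` holds the new double bond: N1 now bears the methyl group and C5, and C5 bears two hydrogens. Formamide `[NH2:2][CH:7]=O` holds the new carbon-nitrogen single bond: C7 now bears N2, one hydrogen and the oxygen.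

Both barriers count from the minimum at the reactant end of the path, at B3LYP-D3(BJ)/def2-SVP, with geometries and harmonic frequencies of that level, as an ideal gas at 298.15 K and 1 atm; in this class one molecule passes through the saddle point. Zero-point energy, thermal enthalpy and entropy all change on the way up; the first two changes, and minus the temperature times the third, make the electronic barrier a free energy of activation. For this step the calculation gives 57.1 kcal/mol in electronic energy and 56.1 kcal/mol in free energy: its correction is -1.0 kcal/mol. Among 55 steps of this class the correction runs from -4.3 kcal/mol to -1.0 kcal/mol in four cases of five, with -2.7 kcal/mol as its median; the step told here lies at the upper end of that range. Taking 2.7 kcal/mol off the electronic barrier of each of these steps gave the one in free energy to within 1.7 kcal/mol in at least four cases in five: the margin to keep. Applied here the rule yields 54.4 kcal/mol, the calculation 56.1 kcal/mol; that leaves 1.7 kcal/mol, which is inside the margin.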